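`CN(C)/[CH:5]=[CH:2]/[CH:3]=[CH2:8].N#C/[CH:6]=[CH:4]\C#N`

The structures as drawn place a dimethylamino group on C5, one terminus of the four-carbon chain of `CN(C)/[CH:5]=[CH:2]/[CH:3]=[CH2:8]`, while the other terminus, C8, is an unsubstituted methylene end. In `N#C/[CH:6]=[CH:4]\C#N` each of the two alkene carbons, C6 and C4, carries a cyano group, and the two cyano groups stand on the same side of the double bond. The product `CN(C)[C@@H:5]1[CH:2]=[CH:3][CH2:8][C@H:6](C#N)[C@@H:4]1C#N` is a six-membered carbocycle in which the amino-bearing carbon C5 is bonded to C4, and the methylene carbon C8 to C6.

Reading the two sides against each other gives the bookkeeping of the step. C8-C6 forms and C5-C4 forms. C3-C2 rises to a double bond, whereas C8-C3, C2-C5 and C6-C4 each drop to a single bond. At the saddle point the reacting atoms form a ring of six atoms, and its shape is endo. The saddle point and the minima on both sides were optimised at B3LYP-D3(BJ)/def2-SVP in the gas phase; each further level treated below is a single point on those structures.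

How high is the barrier of this step, and by how much does the number differ when another level is applied to the same structures? A convention is needed before any energy is quoted: unless something else is named, an energy here is an electronic energy at B3LYP-D3(BJ)/def2-SVP in the gas phase, and a barrier is counted from the separated molecules.

The shifts come before the barriers, with the levels taken by name. Set against B3LYP-D3(BJ)/def2-SVP, B3LYP/6-31G(d)//B3LYP-D3(BJ)/def2-SVP raises the barrier, counted from the separated molecules, by 11.0 kcal/mol, both in electronic energy in the gas phase. Set against B3LYP-D3(BJ)/def2-SVP, M06-2X/6-311+G(d,p)//B3LYP-D3(BJ)/def2-SVP raises the barrier, counted from the separated molecules, by 3.1 kcal/mol, both in electronic energy in the gas phase. For the next level, set against B3LYP-D3(BJ)/def2-SVP, ωB97X-D/def2-SVP//B3LYP-D3(BJ)/def2-SVP raises the barrier, counted from the separated molecules, by 3.0 kcal/mol, both in electronic energy in the gas phase. Set against B3LYP-D3(BJ)/def2-SVP, ωB97X-D/def2-TZVP//B3LYP-D3(BJ)/def2-SVP raises the barrier, counted from the separated molecules, by 6.1 kcal/mol, both in electronic energy in the gas phase. Finally, set against B3LYP-D3(BJ)/def2-SVP, ωB97M-V/def2-TZVP//B3LYP-D3(BJ)/def2-SVP raises the barrier, counted from the separated molecules, by 6.6 kcal/mol, both in electronic energy in the gas phase.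

What these shifts describe is this one saddle point at these levels, and nothing beyond that is shown. As for the barriers themselves, with the saddle point and the minima on both sides kept as optimised at B3LYP-D3(BJ)/def2-SVP, the barrier in electronic energy above the separated molecules in the gas phase comes to 2.5 kcal/mol at B3LYP-D3(BJ)/def2-SVP, 13.5 kcal/mol at B3LYP/6-31G(d), 5.6 kcal/mol at M06-2X/6-311+G(d,p), 9.1 kcal/mol at ωB97M-V/def2-TZVP, 5.5 kcal/mol at ωB97X-D/def2-SVP and 8.6 kcal/mol at ωB97X-D/def2-TZVP.

What of the energy of the ring product relative to the two starting molecules? The geometry's own level yields a -33.6 kcal/mol reaction energy in electronic energy between the separate, relaxed molecules of the two sides at B3LYP-D3(BJ)/def2-SVP in the gas phase. The single point next in the order has a -23.9 kcal/mol reaction energy in electronic energy between the separate, relaxed molecules of the two sides at B3LYP/6-31G(d)//B3LYP-D3(BJ)/def2-SVP in the gas phase. Then comes a -39.7 kcal/mol reaction energy in electronic energy between the separate, relaxed molecules of the two sides at M06-2X/6-311+G(d,p)//B3LYP-D3(BJ)/def2-SVP in the gas phase. The calculation returns a -43.1 kcal/mol reaction energy in electronic energy between the separate, relaxed molecules of the two sides at ωB97X-D/def2-SVP//B3LYP-D3(BJ)/def2-SVP in the gas phase. With the other basis set it is a -37.0 kcal/mol reaction energy in electronic energy between the separate, relaxed molecules of the two sides at ωB97X-D/def2-TZVP//B3LYP-D3(BJ)/def2-SVP in the gas phase. The remaining entry is a -39.7 kcal/mol reaction energy in electronic energy between the separate, relaxed molecules of the two sides at ωB97M-V/def2-TZVP//B3LYP-D3(BJ)/def2-SVP in the gas phase.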